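A: The bonds to name in `O=C(c1ccc2c(-c3ccc(O[CH:1]C(=O)O)cc3)nocc1-2)C1CCCC1.N#C[CH:2]=[CH2:3]>>N#C[CH:2][CH2:3][C@@H:1](Oc1ccc(-c2nocc3c(C(=O)C4CCCC4)ccc2-3)cc1)C(=O)O` are C1-C3 and C3-C2. C1-C3 forms, C3-C2 drops to a single bond, and no bond breaks as drawn.

B: What sits on the reacting atoms?

A: In the substrate, C1 carries the carboxylic acid group, one hydrogen and an oxygen that links it to a benzene ring. In the acrylonitrile, C2 bears the cyano group and C3 is the methylene end.

B: So C1 bonds to the methylene end, and in the product C2 keeps the cyano group and one hydrogen. What do we call this step?

A: The reaction is an addition of a carbon radical to an alkene that bears an acceptor group.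

B: Then the open questions. How far apart are C1 and C3 at the transition state, and how long is C3-C2 in that structure?

A: The optimised structure has a C1-C3 distance of 2.18 Å at the transition state and a C3-C2 distance of 1.37 Å at the transition state.

B: What does C3-C2 measure on either side of it?

A: The two sides carry a C3-C2 distance of 1.33 Å at the reactant end of the path and a C3-C2 distance of 1.49 Å at the product end of the path.

B: And the new bond in the product?

A: It shows a C1-C3 distance of 1.55 Å at the product end of the path.

B: How high is the barrier?

A: For the height, note that the measure is electronic energy in the gas phase, the zero the complex of the two partners, where nothing else is named. Geometries and energies come from OrbMol v2, a neural network potential. The calculation finds a barrier that comes to 12.1 kcal/mol. Only one starting conformer was followed.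

B: Where does the step finish?

A: The step comes with a -12.9 kcal/mol reaction energy between the minima at the two ends of the path. The potential learned to reproduce ωB97M-V/def2-TZVPD energies and forces.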